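Start with the ring of five atoms in which the bonds change, and trust only the drawing: `C1C[N+:5]([O-:9])=[CH:2]C1.CC(=O)OC[C:3]#[C:8]C>>CC(=O)OC[C:3]1=[C:8](C)[C@H:2]2CCC[N:5]2[O:9]1`. That ring holds C2, N5 and O9 of one molecule, C3 and C8 of the other. On the left, `[O-:9][N+:5]1=[CH:2]CCC1` has a ring of its own, also of five atoms. C2 is joined to N5 by a double bond; N5 carries the formal positive charge, and O9, bonded to N5, the formal negative one. Beside it, `C[C:8]#[C:3]COC(C)=O` is an open chain. C3 and C8 share a triple bond; C3 bears a methylene that leads to the ester group, and C8 bears a methyl group. Now the other side of the arrow, `CC(=O)OC[C:3]1=[C:8](C)[C@H:2]2CCC[N:5]2[O:9]1`. C2-C8 forms and O9-C3 forms, so two bonds are new, and the ring of C2, N5, O9, C3 and C8 is closed. C2-N5 drops to a single bond, C3 and C8 keep a double bond between them, and N5 and O9 carry no formal charge. The old ring stays, sharing C2-N5 with the new one, and C2 is now a stereocentre.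

The step drawn here, read from left to right, is a 1,3-dipolar cycloaddition of a nitrone to an alkyne.

All of this is read from the drawn lines; the calculation enters from here on. Numbers need terms before anyone can test them, so the terms come now. Here the level is B3LYP-D3(BJ)/def2-SVP in the gas phase, energies are told in electronic energy and a barrier is measured from the complex of the two partners, save where something else is named. By bond order is meant the Wiberg bond order in the IAO basis, by charge the IAO charge.

How far apart do C2 and C8 stand, and O9 and C3, near the start of the stretch? 1% of the way along the stretch of the path in which the bonds change, the electronic energy at B3LYP-D3(BJ)/def2-SVP in the gas phase lies 10.5 kcal/mol above the complex of the two partners; C2-C8 measures 2.70 Å (bond order 0.05), O9-C3 measures 2.51 Å (0.06).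

Keep an eye on the same two pairs of atoms, C2 with C8 and O9 with C3.

Where does the transition state lie? The transition state is reached at 41% of the stretch of the path in which the bonds change.

How much of the bond change has happened at that point? The two forming bonds have made 32% of their change in bond order at the transition state, on average: by that measure (under 40% early, over 60% late) it is early; where it lies on the way, in per cent of the stretch, is another measure.

How high is that transition state? The calculation gives a barrier of 19.4 kcal/mol above the complex of the two partners, in electronic energy at B3LYP-D3(BJ)/def2-SVP in the gas phase. Beside it stands a barrier of 20.7 kcal/mol above the complex of the two partners, in electronic energy at ωB97M-V/def2-TZVP//B3LYP-D3(BJ)/def2-SVP in the gas phase.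

The path runs in one stage.

What length and bond order do C2-C8 and O9-C3 have on the far side of the transition state? 74% of the way along the stretch of the path in which the bonds change, the electronic energy at B3LYP-D3(BJ)/def2-SVP in the gas phase lies 0.1 kcal/mol below the complex of the two partners; C2-C8 measures 1.73 Å (bond order 0.83), O9-C3 measures 1.74 Å (0.73).

From the point at 74% of that stretch the energy has 37.8 kcal/mol yet to fall to the minimum at the product end of the path. The calculation finds a reaction energy that comes to -37.9 kcal/mol between the minima at the two ends of the path, in electronic energy at B3LYP-D3(BJ)/def2-SVP in the gas phase.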